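How high is the barrier of the step `C[C:3](=[O:2])[SiH:9](C)C>>C[C:3][O:2][SiH:9](C)C`, and what does its transition state look like?

The forecaster pictured Si9 walking across the carbon-oxygen double bond and bridging C3 and O2 on its way. It reasoned that silicon would strongly prefer oxygen over carbon as a bonding partner. The forecaster judged that Si9 could accept a bridging partner readily, since it would expand its coordination. It argued that the oxygen lone pair could attack Si9 at a low penalty, while Si9-C3 would stretch. The forecaster reasoned that the carbene at C3 would be stabilised only by the oxygen lone pair and a methyl group. It inferred an uphill step, and it expected a late transition state that would resemble the product. In such a structure the carbene centre should be largely formed. Si9-O2 should be mostly made and only moderately longer than a normal single bond. Si9-C3 should be mostly gone and stretched well past its usual value. The barrier should amount to the cost of forming the carbene plus a further cost for the bridged arrangement.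

The step drawn here, read from left to right, is a 1,2-shift of silicon from carbon to oxygen in an acylsilane.

On the left, Si9 carries a hydrogen and two methyl groups and is bonded to C3, and C3 carries a methyl group and is double-bonded to O2. On the right, C3 has only two neighbours, its methyl group and O2, and O2 links C3 to Si9. Si9-O2 forms, Si9-C3 breaks, and C3-O2 drops to a single bond. What shape does the path take? In the calculation, the path has a single stage.

Take the silicon-carbon bond. Its starting point is Si9-C3 at 1.95 Å at the reactant end of the path. The optimised structure then has Si9-C3 at 2.05 Å at the transition state, and the forecast of 2.30 Å for Si9-C3 came out 0.25 Å too long.

Now the silicon-oxygen bond. Its end point is Si9-O2 at 1.75 Å at the product end of the path. The optimised saddle structure has Si9-O2 at 1.86 Å at the transition state. The forecast of 1.90 Å for Si9-O2 came out 0.04 Å too long, which counts as a hit.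

Next come the electrons. For this part, the bond orders are of Wiberg's kind, in the IAO basis and the charges are IAO charges, at B3LYP-D3(BJ)/def2-SVP. The computed charges pair Si9 with a charge of 0.88 e at the reactant end of the path with Si9 with a charge of 1.10 e at the transition state. For the carbon the pair is C3 with a charge of 0.14 e at the reactant end of the path and C3 with a charge of 0.05 e at the transition state. The oxygen has the pair O2 with a charge of -0.38 e at the reactant end of the path and O2 with a charge of -0.45 e at the transition state.

How far have the bonds come? The computed structure has an Si9-O2 bond order of 0.43, an Si9-C3 bond order of 0.46 and a C3-O2 bond order of 1.61. Si9-O2 has made 62% of its change in bond order, and Si9-C3 has made 49% of its change in bond order. The two forming and breaking bonds have made 55% of their change in bond order on average, and the calculation also gives a synchronicity of 0.88 at the transition state. The blind forecast that the transition state would be late does not hold: this is a central transition state.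

What remains is the energy of the step. Here the level is M06-2X/def2-TZVP//B3LYP-D3(BJ)/def2-SVP in the gas phase, energies are told in electronic energy and a barrier is measured from the minimum at the reactant end of the path, save where something else is named. The step carries a reaction energy of 24.0 kcal/mol in electronic energy between the minima at the two ends of the path at M06-2X/def2-TZVP//B3LYP-D3(BJ)/def2-SVP in the gas phase.

Does a continuum medium move the barrier? At B3LYP-D3(BJ)/def2-SVP, in electronic energy, the SMD (solvation model based on density) continuum model of acetonitrile in place of the gas phase moves the barrier, counted from the reactant at its lowest located minimum, by 0.6 kcal/mol: the two values count as about the same. At B3LYP-D3(BJ)/def2-SVP, in electronic energy, the SMD (solvation model based on density) continuum model of toluene in place of the gas phase moves the barrier, counted from the reactant at its lowest located minimum, by 0.6 kcal/mol: the two values count as about the same.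

Last comes the barrier itself, taken across the methods. With the saddle point and the minima on both sides kept as optimised at B3LYP-D3(BJ)/def2-SVP, the barrier in electronic energy above the minimum at the reactant end of the path in the gas phase comes to 35.3 kcal/mol at B3LYP-D3(BJ)/def2-SVP, 33.7 kcal/mol at B3LYP-D3(BJ)/6-31G(d), 33.6 kcal/mol at M06-2X/6-311+G(d,p), 32.1 kcal/mol at ωB97X-D/def2-TZVP and 29.2 kcal/mol at M06-2X/def2-TZVP. The blind forecast of 32.0 kcal/mol for the barrier in electronic energy above the minimum at the reactant end of the path at M06-2X/def2-TZVP//B3LYP-D3(BJ)/def2-SVP in the gas phase came out 2.8 kcal/mol too high.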